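`C[Si](C)(C)C/C=[C:6]1\[CH2:4][C:9](=O)[O:1]1`

Bonds to break: C4-C9 and O1-C6, both in the ring of this step: `C[Si](C)(C)C/C=[C:6]1\[CH2:4][C:9](=O)[O:1]1>>C[Si](C)(C)CC=[C:6]=[CH2:4].O=[C:9]=[O:1]`.

The step drawn here, read from left to right, is a loss of carbon dioxide from a 4-alkylidene beta-lactone to an allene.

The reactant `C[Si](C)(C)C/C=[C:6]1\[CH2:4][C:9](=O)[O:1]1` holds a four-membered ring of O1, C6, C4 and C9. C9 is the carbonyl carbon: it bears the exocyclic oxygen and is joined to O1 and C4. C4 is a methylene carbon with two hydrogens, sitting between C9 and C6. C6 has no hydrogen; it is bonded to O1 and C4 and carries an exocyclic double bond to an alkene carbon. That alkene carbon bears one hydrogen and a methylene group, which leads on to the trimethylsilyl group. With both ring bonds gone, the ring is open and there are two molecules. C4-C6 rises to a double bond, which makes C6 the centre of the allene `[CH2:4]=[C:6]=CC[Si](C)(C)C`, double-bonded on both sides, with C4 as its methylene end. C9-O1 rises to a double bond, and C9 leaves as `O=C=O`, bearing its two oxygens.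

Electronic energies in the gas phase, barriers from the reactant at its lowest located minimum; both levels on geometries from B3LYP-D3(BJ)/def2-SVP. From M06-2X/def2-TZVP to ωB97M-V/def2-TZVP this step's barrier goes from 50.9 kcal/mol to 49.7 kcal/mol: by -1.2 kcal/mol. Over 60 steps of the class, computed alike, that change has a median of -1.1 kcal/mol; its middle eight tenths run from -1.4 kcal/mol to -0.7 kcal/mol: this step lies inside that span. What to allow for on a next step of this class computed alike: 0.4 kcal/mol around the barrier at M06-2X/def2-TZVP with the class's median added, as in eight of ten or more of these steps. Taken as it is, this step's barrier at M06-2X/def2-TZVP misses the one at ωB97M-V/def2-TZVP by 1.2 kcal/mol; with the median added the sum reads 49.8 kcal/mol and misses by 0.1 kcal/mol: within the allowance. This step is one of the 60 steps counted.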